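Question: which bonds change in `C1CC(/[C:3]([CH3:8])=[CH:4]/[CH:5]=[O:1])C1>>C1CC([C:3](=[CH2:8])/[CH:4]=[CH:5]\[OH:1])C1`, and where does this step stand in its class?

Answer: H8-O1 has to form and H8-C8 has to break. The step drawn here, read from left to right, is a [1,5] sigmatropic shift of hydrogen from a methyl group, cis to the carbonyl group, to the oxygen of an enone or enal, giving a dienol. The reactant is an enal: the aldehyde carbon C5 carries O1 as its carbonyl oxygen and is joined to C4, and C4 is doubly bonded to C3. C3 carries the methyl carbon C8 and a cyclobutyl group. The product is a dienol with the cyclobutyl group still on C3. H8 passes from C8 to O1, and O1 becomes a hydroxyl oxygen on C5. C8-C3 rises to a double bond, and C8 is now a terminal methylene carbon. C3-C4 drops to a single bond. C4-C5 rises to a double bond, with C3 and O1 cis across it as drawn. C5-O1 drops to a single bond.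

All energies are electronic energies in the gas phase; by reaction energy is meant the difference between the reactant and the product, each at its lowest located minimum; both levels are run on one set of geometries, from B3LYP-D3(BJ)/def2-SVP. The reaction energy of this step is 7.5 kcal/mol at M06-2X/def2-TZVP, 9.3 kcal/mol at ωB97M-V/def2-TZVP; the shift is +1.8 kcal/mol. Over 153 counted steps of this class, shifts run from +1.5 kcal/mol to +2.0 kcal/mol in eight cases of ten, with a median of +1.8 kcal/mol; among those counted, this step lies inside that span. On a further step of the class, the reaction energy at ωB97M-V/def2-TZVP is estimated as the one at M06-2X/def2-TZVP plus 1.8 kcal/mol, give or take 0.3 kcal/mol, as far as that span reaches from the median; such a margin covers the move from one level to the other and says nothing of the error left at the second. Worked on this step, 7.5 kcal/mol plus 1.8 kcal/mol makes 9.3 kcal/mol: the value at ωB97M-V/def2-TZVP, to the tenth.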